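Notes to self on this step: `COC(=O)[N-:9]/[N+:5](C)=[N:1]/C.N#CC[C:3]#[CH:8]>>COC(=O)[N:9]1[N:5](C)[N:1](C)[C:3](CC#N)=[CH:8]1`.

The forecaster's first thought on seeing the structures was that N9 should be the nucleophilic end of the dipole, thanks to its formal negative charge. The forecaster thought the ester group would delocalize only part of that charge.

As drawn, from left to right, this step is a 1,3-dipolar cycloaddition of an azimine to an alkyne.

Partner A is `C/[N:1]=[N+:5](\C)[N-:9]C(=O)OC`, which bears N1, N5 and N9, and partner B is `[CH:8]#[C:3]CC#N`, which bears C3 and C8.

Reading the drawing: N9 carries the ester group, N5 and N1 carry one methyl group each, C3 carries the cyanomethyl group and C8 carries the terminal hydrogen. Two bonds form, N1-C3 and N9-C8. On the right of the arrow N1-N5 drops to a single bond, and C3-C8 is drawn double where the left side has it triple. The product holds a five-membered ring of three nitrogens and two carbons.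

The forecaster reasoned that the open terminal carbon C8 would be the more electrophilic alkyne carbon, since the cyanomethyl group should withdraw mildly from C3. It expected N9 to attack C8 and expected that pairing to let N9-C8 run ahead. The forecaster expected N1-C3 to lag, since it would join a methylated nitrogen to a substituted carbon. At the saddle point N1-C3 should be the longer of the two forming bonds, and N9-C8 should be the shorter.

The forecaster reasoned that the azimine would be an energetic dipole with weak nitrogen-nitrogen bonds and that cyclization would relieve its charge separation. The forecaster judged that the alkyne would be unactivated but open at one end, and it inferred a figure for the barrier from that balance. The forecaster reasoned that a clearly exothermic step should have no late transition state. The forecaster concluded that the transition state would be central.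

Now the optimised structures. Along the path the bonds change in one stage. Then the forming bonds, one at a time.

The optimised structure has N1-C3 at 2.26 Å at the transition state. The forecast of 2.32 Å for N1-C3 was 0.06 Å too long, which counts as a hit.

On the ester side of the ring the computed geometry has N9-C8 at 2.04 Å. The forecast of 2.12 Å for N9-C8 was 0.08 Å too long, which counts as a hit.

For scale, the product has N1-C3 at 1.40 Å at the product end of the path and N9-C8 at 1.43 Å.

Then the energies, which is where a number for the height comes in. Unless something else is named, an energy here is an electronic energy at ωB97M-V/def2-TZVP on geometries from B3LYP-D3(BJ)/def2-SVP in the gas phase and a barrier is counted from the separated molecules. For the step overall the calculation arrives at a reaction energy that comes to -66.4 kcal/mol between the separate, relaxed molecules of the two sides, in electronic energy at ωB97M-V/def2-TZVP//B3LYP-D3(BJ)/def2-SVP in the gas phase. And the saddle point itself? Keeping the structures of the saddle point and of the minima on both sides as B3LYP-D3(BJ)/def2-SVP gave them, the barrier in electronic energy above the separated molecules in the gas phase is 4.0 kcal/mol at B3LYP-D3(BJ)/def2-SVP, 8.8 kcal/mol at M06-2X/6-311+G(d,p), 2.9 kcal/mol at PBE0-D3(BJ)/def2-SVP, 7.9 kcal/mol at PBE0-D3(BJ)/def2-TZVP and 11.0 kcal/mol at ωB97M-V/def2-TZVP. The blind forecast of 17.0 kcal/mol for the barrier in electronic energy above the separated molecules at ωB97M-V/def2-TZVP//B3LYP-D3(BJ)/def2-SVP in the gas phase was 6.0 kcal/mol too high.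

Next, what the two molecules pay to reach their saddle-point shapes. The electronic distortion energy of partner A at B3LYP-D3(BJ)/def2-SVP in the gas phase, 7.6 kcal/mol, is smaller than that of partner B, 10.7 kcal/mol. Against these stands an electronic interaction energy of -14.4 kcal/mol between the two distorted partners at the transition state at B3LYP-D3(BJ)/def2-SVP in the gas phase. For the frontier orbitals, the gap from the HOMO of partner A to the LUMO of partner B at B3LYP-D3(BJ)/def2-SVP, 6.5 eV, is larger than the gap from the HOMO of partner B to the LUMO of partner A at B3LYP-D3(BJ)/def2-SVP, 6.1 eV.

Final question: how far along is the saddle point? The bond orders are of Wiberg's kind, in the IAO basis and the charges are IAO charges, at B3LYP-D3(BJ)/def2-SVP. Charge comes up here too: partner A has given up 0.04 e of charge at the transition state, and partner B has taken up 0.04 e of charge at the transition state. The two forming bonds carry an N1-C3 bond order of 0.30 at the transition state and an N9-C8 bond order of 0.36. The bonds of the dipole and the alkyne stand at an N1-N5 bond order of 1.39 and a C3-C8 bond order of 2.47. N1-C3 has covered 27% of the way to its product bond order, and N9-C8 has covered 35% of the way to its product bond order. On average the two forming bonds stand at 31% of their change in bond order, with a synchronicity of 0.87 at the transition state. The blind forecast that the transition state would be central does not hold: this is an early transition state.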